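`[CH:9]1([N:4]([C@@H:1](C([NH:8]C(C)(C)C)=O)c2cnccc2)[C:3]([c:2]2[n:5]cc(C(F)(F)F)c[cH:7]2)=[O:6])CC1`

The part that moves is C3-N4, the bond from the carbonyl carbon to the nitrogen carrying the cyclopropyl ring through C9 and the branched carbon C1. Here is the molecule: `[CH:9]1([N:4]([C@@H:1](C([NH:8]C(C)(C)C)=O)c2cnccc2)[C:3]([c:2]2[n:5]cc(C(F)(F)F)c[cH:7]2)=[O:6])CC1`

No bond forms or breaks: this is a turn about the bond from carbon to nitrogen in a tertiary amide. On C1 sit a pyridine ring and an amide whose nitrogen carries H8 and a tert-butyl group, while C3 bears, through C2, another pyridine ring with ring nitrogen N5 and a trifluoromethyl group. In the starting form C9 stands on the side of O6, and in the final form C1 does. The neural network potential OrbMol v2 produced both geometries and energies.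

A blind forecaster, given a note on the starting form, the drawing and the kind of step and no number, reasoned that the rotation had to break the partial double-bond character of C3-N4, with the nitrogen lone pair swinging into the carbonyl plane, N4 turning pyramidal and the bond stretching. It weighed the electron-poor pyridine ring on C3, made poorer by the trifluoromethyl group, as a pull on the carbonyl that strengthened donation from nitrogen and raised the barrier slightly, though that twisted ring also competed modestly with the nitrogen for the carbonyl. Crowding, it judged, worked the other way: the branched C1, with its pyridine ring and amide, sat beside the ring on C3, and that strain twisted the starting form and lowered the barrier. It took the cyclopropyl ring as small, sitting near O6 with little clash and favouring a pyramidal nitrogen. It thought H8 could probably reach N5 or O6, and that such a contact, if it held the starting form together and was partly lost on the way up, added to the climb. Balancing these, it committed to a moderate barrier.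

Barriers start from the first minimum, as gas-phase electronic energy, save where noted. The computation shows a 12.1 kcal/mol barrier in electronic energy and a free energy barrier of 11.9 kcal/mol at 298 K and one atmosphere (Grimme's treatment of low modes). The barrier comes from one starting conformer. The end lies at 0.4 kcal/mol in electronic energy against the start, which counts as level. In free energy at 298 K, end minus start is 0.5 kcal/mol. On the barrier in electronic energy the forecaster gave 15.0 kcal/mol, which is 2.9 kcal/mol too high. OrbMol v2 mimics ωB97M-V with def2-TZVPD.

In the starting form C3-N4 is 1.37 Å, at the top of the barrier 1.43 Å, in the final form 1.36 Å; the guess for the axis at the saddle point, 1.44 Å, ended up 0.01 Å too long. At the top of the barrier the torsion O6-C3-N4-C1 comes to 70°; it is about 150° in the starting form and about -10° in the final form. The dihedral angle O6-C3-N4-C9 is about 0° in the starting form, -64° at the top of the barrier and about 170° in the final form. At the top of the barrier both groups on N4 lean toward O6, one on each face of the carbonyl plane. In the starting form the sum of the three bond angles at N4 is 355°, at the top of the barrier about 340°, in the final form 360°. Just one of the two paths over the top was followed.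

Watch H8 next, the amide hydrogen the forecaster pointed at N5 or O6. The distance H8···N5 stands at 2.3 Å at the top of the barrier, against 2.2 Å in the starting form and 4.1 Å in the final form. In the starting form the distance H8···O6 is 4.1 Å, at the top of the barrier 4.2 Å, in the final form 2.1 Å. The group joined through C3-C2 turns as well: the departure from flat about C3-C2 runs from about 35° through about 0° at the top of the barrier to about 60°. C3-C2 stays at 1.51 Å throughout.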